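In `CC(C)[C:1]([CH:2]=[CH2:3])=[O:6].C1[CH:5]=[CH:8]1>>CC(C)[C:1]1=[CH:2][CH2:3][C@H:5]2C[C@H:8]2[O:6]1` two bonds have to be made, C3-C5 and O6-C8, and no bond has to be broken outright, while four bonds already present change their order. The step drawn here, read from left to right, is a hetero-Diels-Alder reaction of a heterodiene with an alkene. The heterodiene is isopropyl vinyl ketone: O6 is double-bonded to C1, C1 carries the isopropyl group and a single bond to C2, and C2 is double-bonded to the terminal methylene carbon C3. C2 bears one hydrogen, and C3 bears two. The alkene is cyclopropene, a three-membered ring of C5, C8 and a methylene carbon, with C5 double-bonded to C8. C5 and C8 each bear one hydrogen, and as drawn the two carbons are equivalent, so the labels alone tell them apart. The ends of the heterodiene chain, O6 and C3, are the atoms that take up the new bonds: C3 joins C5, and O6 joins C8. Inside that chain C1-O6 drops to a single bond, C2-C1 rises to a double bond, and C3-C2 drops to a single bond. On the alkene side C5-C8 drops to a single bond and stays in place as the link between the two new bonds. The product holds a new six-membered ring of O6, C1, C2, C3, C5 and C8, fused along C5-C8 to the three-membered ring kept from the cyclopropene. In it C1 bears O6, the isopropyl group and a double bond to C2, C3 is a methylene carbon bound to C5, and C5 and C8 are drawn as stereocentres, with O6 on C8. On geometries from B3LYP-D3(BJ)/def2-SVP throughout: electronic energies in the gas phase, with barriers from the separated molecules. +3.1 kcal/mol: by so much this step's barrier moves from B3LYP-D3(BJ)/def2-SVP, 5.3 kcal/mol, to B3LYP-D3(BJ)/def2-TZVP, 8.4 kcal/mol. Among the 153 steps of its class computed alike the median move is +3.8 kcal/mol; between +3.0 kcal/mol and +4.5 kcal/mol lie eight of ten: this step lies inside that span. Add the class's median to a barrier at B3LYP-D3(BJ)/def2-SVP: in eight of ten or more of these steps the sum lay within 0.8 kcal/mol of the barrier at B3LYP-D3(BJ)/def2-TZVP; on a next step of the class allow for as much. This step's own sum, 9.1 kcal/mol, misses its barrier at B3LYP-D3(BJ)/def2-TZVP by 0.7 kcal/mol: within the allowance; with nothing added the two barriers lie 3.1 kcal/mol apart; this step is one of the 153 steps counted.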